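`CO[C@@H]1[C@@H]([N+](=O)[O-])[C@H:1]2[CH:4]=[N:8][C@:7]1(C)[N:2]=[N:3]2`

I start with the bonds. C7-N2 has to break. N3-C1 has to break. No bond has to be made between atoms that are apart in the reactant. I write the step down as drawn: `CO[C@@H]1[C@@H]([N+](=O)[O-])[C@H:1]2[CH:4]=[N:8][C@:7]1(C)[N:2]=[N:3]2>>CO[C@@H]1[C@@H]([N+](=O)[O-])[CH:1]=[CH:4][N:8]=[C:7]1C.[N:3]#[N:2]`.

As drawn, from left to right, this step is a retro-Diels-Alder loss of dinitrogen from the bicyclic adduct of an azine and an alkene.

I read the reactant atom by atom. It holds a six-membered ring of five carbons and one nitrogen. C1 and C7 are the two bridgeheads. N2 and N3 span them, joined to each other by a double bond, with N2 on C7 and N3 on C1. C7 carries the methyl group. C4 is a ring carbon, double-bonded to N8, and N8 is bonded to C7. The ring carbon next to C1 carries the nitro group. The ring carbon next to C7 carries the methoxy group. Both groups stay in the drawn product.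

Now the other side. The nitrogen pair leaves as `[N:3]#[N:2]`. The ring stays, as `CO[C@H]1[C:7](C)=[N:8][CH:4]=[CH:1][C@@H]1[N+](=O)[O-]`. C1-C4 rises to a double bond. C7-N8 rises to a double bond. C4-N8 drops to a single bond. N2-N3 rises to a triple bond. I will watch C7-N2 and N3-C1 along the path.

I fix the terms now. The setting, unless another is named: electronic energy, B3LYP-D3(BJ)/def2-SVP, the gas phase; a barrier is measured from the minimum at the reactant end of the path. By bond order is meant the Wiberg bond order in the IAO basis, by charge the IAO charge.

Then I follow the path from the reactant end toward the product end. I look at C7 and C1 and at the bridge nitrogens on them. 2% into the stretch of the path in which the bonds change, the electronic energy at B3LYP-D3(BJ)/def2-SVP in the gas phase stands at 2.3 kcal/mol above the minimum at the reactant end of the path; C7-N2 is 1.57 Å long (bond order 0.85), N3-C1 is 1.61 Å long (0.85).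

How high is the climb? The computed path has a barrier of 6.3 kcal/mol in electronic energy above the minimum at the reactant end of the path at B3LYP-D3(BJ)/def2-SVP in the gas phase. Beside it stands a barrier of 9.6 kcal/mol in electronic energy above the minimum at the reactant end of the path at ωB97M-V/def2-TZVP//B3LYP-D3(BJ)/def2-SVP in the gas phase.

Where does the transition state lie? The transition state comes at 24% of the stretch of the path in which the bonds change.

How far have the bond changes come there? Judged by how far the bond changes have come at the transition state, 36% on average (under 40% early, over 60% late), the transition state is early; the per cent of the stretch says where it lies on the way, which is another measure. The path runs in one stage.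

I go back to C7 and C1, and to N2 and N3 on them. 97% into the stretch of the path in which the bonds change, the electronic energy at B3LYP-D3(BJ)/def2-SVP in the gas phase stands at 22.7 kcal/mol below the minimum at the reactant end of the path; C7-N2 is 2.48 Å long (bond order 0.05), N3-C1 is 2.55 Å long (0.05).

The point at 97% of that stretch is not the path's end: its energy stands 12.7 kcal/mol above the minimum at the product end of the path. The calculation gives a reaction energy of -35.4 kcal/mol in electronic energy between the minima at the two ends of the path at B3LYP-D3(BJ)/def2-SVP in the gas phase.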